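Faced with `COC(=O)c1cccc([C:3]#[N+:6][S-:8])c1.Cl[C:5]#[CH:4]>>COC(=O)c1cccc(-[c:3]2[n:6][s:8][cH:4][c:5]2Cl)c1`, the forecaster thought of a reactive dipole closing onto a small alkyne. As drawn, from left to right, this step is a 1,3-dipolar cycloaddition of a nitrile sulfide to an alkyne. Partner A is `COC(=O)c1cccc([C:3]#[N+:6][S-:8])c1`, which bears C3, N6 and S8, and partner B is `[CH:4]#[C:5]Cl`, which bears C4 and C5.

What can be read off the drawing alone? In partner A, C3, N6 and S8 are bonded in a chain. C3 is attached to the aryl ring, and that ring carries the ester group meta to C3. N6 bears the positive formal charge and S8 the negative one. In partner B, the chlorine stands on C5, and C4 bears the hydrogen. C3-N6 and C5-C4 are both drawn as triple bonds. Every atom of both partners ends up in the product, which holds a five-membered ring. Going round that ring one meets C3, N6, S8, C4 and C5. C3-C5 and S8-C4 are the two new bonds.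

What has to be settled from these structures alone? There is a height for the barrier, a length for each forming bond, and a place for the transition state along the path. The forecaster reasoned that a nitrile sulfide was a high-energy, reactive dipole, and that the barrier should therefore stay down. The ester group was thought to tune the dipole only slightly from its meta position. The chlorine on C5 should polarise the alkyne somewhat, and it should help the interaction with the sulfur end. From these points the forecaster inferred a figure for the barrier, counted from the complex of the two partners. The forecaster reasoned that a step ending in a strongly stabilised ring should have an early transition state, with both forming bonds still long. S8-C4 was expected to be the longer of the two at that point, because a bond to so large an atom should be long even when formed. The forecaster expected C3-C5 to be the more advanced bond and the shorter one, between a small electrophilic carbon of the dipole and the chlorinated alkyne carbon.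

Three things now need checking in turn: the barrier, the two lengths and the place of the saddle point. Does the path cross a single saddle point, or is there some stop on the way? The path has a single stage. That saddle point carries a single imaginary frequency of 395i cm-1.

How high is it, and measured from where? Barriers are counted from the complex of the two partners; unless something else is named they are given in enthalpy, in the gas phase, at ωB97M-V/def2-TZVP//B3LYP-D3(BJ)/def2-SVP. The calculation gives a barrier of 17.0 kcal/mol in enthalpy above the complex of the two partners at ωB97M-V/def2-TZVP//B3LYP-D3(BJ)/def2-SVP in the gas phase. The blind forecast of 14.0 kcal/mol for the barrier in enthalpy above the complex of the two partners at ωB97M-V/def2-TZVP//B3LYP-D3(BJ)/def2-SVP in the gas phase lies 3.0 kcal/mol under the calculated value. What does the whole step release? Its two ends are separated by a -83.9 kcal/mol reaction energy in enthalpy between the minima at the two ends of the path at ωB97M-V/def2-TZVP//B3LYP-D3(BJ)/def2-SVP in the gas phase.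

The distances are the next thing to check. The optimised structure has a C3-C5 distance of 2.38 Å at the transition state. The forecast of 2.22 Å for C3-C5 is 0.16 Å shorter than the calculated value. The finished bond measures a C3-C5 distance of 1.45 Å at the product end of the path. On the sulfur side the saddle point shows an S8-C4 distance of 2.67 Å at the transition state. The forecast of 2.50 Å for S8-C4 is 0.17 Å shorter than the calculated value. That bond ends at an S8-C4 distance of 1.72 Å at the product end of the path. Which of the two moves in the imaginary mode? Of the stretching of the two forming bonds in the imaginary mode, C3-C5 makes up 79%.

The next things to know are the charges and the bond orders. Charges are IAO charges and bond orders are Wiberg bond orders in the IAO basis, at B3LYP-D3(BJ)/def2-SVP. Has charge crossed between the partners? Partner A has given up 0.09 e of charge at the transition state, and partner B has taken up 0.09 e of charge at the transition state. What of the two atoms of S8-C4? S8 carries -0.10 e on S8 at the reactant end of the path and then 0.06 e on S8 at the transition state. At C4 the values are -0.23 e on C4 at the reactant end of the path and -0.21 e on C4 at the transition state.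

What of the two triple bonds as drawn? The saddle point has C3-N6 with a bond order of 2.18 and C5-C4 with a bond order of 2.57. And the new bonds? The same structure has C3-C5 with a bond order of 0.21 and S8-C4 with a bond order of 0.25. How far along is each change? C3-C5 stands at 17% of its change in bond order, and S8-C4 stands at 20% of its change in bond order. On average the two forming bonds stand at 19% of their change in bond order. Where, then, does the saddle point stand along the path? The blind forecast that the transition state would be early holds: the saddle point is early.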